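Question: for two computed reactions that share no molecule, how does each barrier read in five kinds of energy, from the electronic energy to the free energy, and what do the two series show side by side?

The first reaction is `NC(C=O)[CH:13]=[O:12].[H][H]>>NC(C=O)[CH2:13][OH:12]` and the second reaction is `C[CH:2]([O:3][OH:9])[CH:1](C)C>>C/[CH:2]=[O+:3]/[O-:9].C[CH2:1]C`.

The first reaction takes two molecules. One is `NC(C=O)[CH:13]=[O:12]`, a chain of three carbon atoms in which the middle carbon bears an amino group and each end is an aldehyde group. The other is `[H][H]`, the hydrogen molecule, with its atoms Ha and Hb. One of the two aldehyde groups takes part, the one made of C13 and O12. The other aldehyde group and the amino group are drawn the same on both sides of the arrow. Hb goes to the carbon: C13-Hb forms. Ha goes to the oxygen: O12-Ha forms. The bond between the two hydrogen atoms, Ha-Hb, breaks. The carbonyl bond C13-O12 drops to a single bond. Two bonds form and one breaks, all in the same step. The reacting atoms C13, O12, Ha and Hb form a ring of four atoms at the transition state. The product `NC(C=O)[CH2:13][OH:12]` is a single molecule. Where the aldehyde group stood there is now a hydroxymethyl group, a primary alcohol, next to the untouched aldehyde and amino groups. How high is the climb from the two molecules to this ring?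

The level is ωB97M-V/def2-TZVP on geometries from B3LYP-D3(BJ)/def2-SVP in the gas phase throughout; the first reaction's barriers are counted from the separated molecules, the second's from the minimum at the reactant end of the path. Zero-point and thermal terms come from the frequencies at B3LYP-D3(BJ)/def2-SVP, at 298.15 K. For the first reaction, in kcal/mol: 66.8 in electronic energy, 70.1 with zero-point energy, 68.2 as an enthalpy, 77.1 as a free energy (harmonic, 1 atm), 75.3 as a free energy (low modes after Grimme, 1 M).

The second reaction takes one molecule, `C[CH:2]([O:3][OH:9])[CH:1](C)C`. It is a hydroperoxide. C2 bears a methyl group, a hydrogen atom, the chain of O3, O9 and H9, and the carbon C1. C1 is the middle carbon of an isopropyl group, with two methyl groups and one hydrogen atom of its own. H9 leaves the outer oxygen and goes to C1: O9-H9 breaks and C1-H9 forms. The carbon-carbon bond C2-C1 breaks. The carbon-oxygen bond C2-O3 rises to a double bond. The oxygen-oxygen bond is drawn single on both sides of the arrow. One bond forms and two break. Two molecules come out. One is `C/[CH:2]=[O+:3]/[O-:9]`, a carbonyl oxide drawn with a positive formal charge on O3 and a negative one on O9. The other is `C[CH2:1]C`, propane, whose middle carbon C1 now carries the former H9. How high is the barrier counted from this one molecule?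

The barrier of the second reaction, kind by kind, in kcal/mol: 70.8 (electronic energy), 66.5 (with zero-point energy), 66.5 (enthalpy), 66.5 (free energy, harmonic, 1 atm), 66.4 (free energy, low modes after Grimme, 1 M).

Now the two side by side: two molecules go into the first reaction, one into the second reaction; in both a hydrogen is among the atoms whose bonds form or break. The drawings show what else is alike and what is different. In both, a hydrogen atom ends on a carbon atom, and in both a carbon-oxygen bond changes its drawn order, from double to single in one case and from single to double in the other. One reaction joins two molecules into one; the other splits one molecule into two. One keeps its carbon chain whole; the other parts a carbon-carbon bond. Nitrogen is present in one starting material alone, and formal charges are drawn in one product alone. These are several differences at once.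

What does zero-point energy do to each barrier? In the calculation, adding zero-point energy moves the second reaction's barrier by -4.3 kcal/mol and the first reaction's by +3.3 kcal/mol: the second reaction's step is the lower by 7.6 kcal/mol. Which step of each series is the largest in size? Kind by kind, the largest single step in size is the entropy term in the first reaction, +8.9 kcal/mol, and zero-point energy in the second, -4.3 kcal/mol. What does the step behind the enthalpy do? Here going from enthalpy to free energy (harmonic, 1 atm) moves the first reaction's barrier by +8.9 kcal/mol and the second reaction's by 0.0 kcal/mol: the first reaction's step is the higher by 8.9 kcal/mol. The fifth kind of energy also changes the standard state. From 1 atm to 1 M: the first reaction's free-energy barrier, in which two molecules become one saddle point, falls by 1.9 kcal/mol at 298.15 K (RT ln 24.46); the second reaction's, in which one species goes in, stays as it is. Which barrier stands above the other at the two ends of the series? By the computed values, the second reaction's barrier is the higher by 4.0 kcal/mol in electronic energy and the lower by 8.9 kcal/mol in free energy (low modes after Grimme, 1 M): the two have changed places. Is this pair alone among computed pairs of its kind? Among them, the step from enthalpy to free energy is the higher for the reaction from two molecules, as in 100 of 100 pairs of this kind. At the saddle point the two partners are one structure: what were free motions of two whole molecules are vibrations of one; that costs entropy, and so free energy at 298.15 K.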